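Question: describe the step `C[N:5]=[C:2]=Nc1cccc(C(F)(F)F)c1.C[C:7](=[O:6])[OH:1]>>C[NH:5]/[C:2](=N/c1cccc(C(F)(F)F)c1)[O:6][C:7](C)=[O:1]` along its path, from the structures to the energies.

Answer: the carbodiimide has C2 at its centre, with a double bond to N5 and a double bond to a second nitrogen. N5 bears a methyl group. The second nitrogen bears a phenyl ring with a trifluoromethyl group in the meta position, and it takes part in none of the bonds that form or break. In the acid, C7 carries a methyl group, the carbonyl oxygen O6 and the hydroxyl oxygen O1, and O1 bears H1.

As drawn, from left to right, this step is an addition of a carboxylic acid to a carbodiimide over a ring of six, giving the O-acylisourea.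

Reading the two sides against each other, N5-H1 forms, C2-O6 forms and O1-H1 breaks. H1 thus passes from O1 to N5, and O6 becomes the link between C2 and C7. In the drawn product N5-C2 drops to a single bond, C7-O1 rises to a double bond and O6-C7 drops to a single bond.

Two things stay open in the drawing: where on the path the transition state lies, and in what order the bonds change. For the atoms and bonds, the charges are IAO charges and the bond orders are of Wiberg's kind, in the IAO basis. For the energies, unless something else is named, barriers are counted from the complex of the two partners and given in electronic energy, in the gas phase, at B3LYP-D3(BJ)/def2-SVP.

The atoms to look at are H1, between O1 and N5, and O6, with C2 as its partner: the point at 24% of the stretch of the path in which the bonds change has an electronic energy at B3LYP-D3(BJ)/def2-SVP in the gas phase of 9.2 kcal/mol above the complex of the two partners, with 1.61 Å for N5-H1 (bond order 0.19), 2.33 Å for C2-O6 (0.07), 1.02 Å for O1-H1 (0.66).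

Where does the transition state lie? The transition state comes at 46% of the stretch of the path in which the bonds change. Judged by how far the bond changes have come at the transition state, 43% on average (under 40% early, over 60% late), the transition state is central; the per cent of the stretch says where it lies on the way, which is another measure. The path runs in one stage.

How high is the transition state? The calculation gives a 16.1 kcal/mol barrier in electronic energy above the complex of the two partners at B3LYP-D3(BJ)/def2-SVP in the gas phase, and beside it stands an 18.8 kcal/mol barrier in electronic energy above the complex of the two partners at ωB97M-V/def2-TZVP//B3LYP-D3(BJ)/def2-SVP in the gas phase.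

Do N5-H1 and O1-H1 change together, or one after the other? Along the path N5-H1 and O1-H1 change together.

Which has come further at the transition state, O1-H1 or C2-O6? At the transition state, O1-H1 is further along than C2-O6.

The bond to look at next is C2-O6, the link from the carbodiimide carbon to the acid: the point at 74% of the stretch of the path in which the bonds change has an electronic energy at B3LYP-D3(BJ)/def2-SVP in the gas phase of 4.1 kcal/mol above the complex of the two partners, with 1.03 Å for N5-H1 (bond order 0.77), 1.60 Å for C2-O6 (0.73), 1.61 Å for O1-H1 (0.12).

The path goes on beyond the point at 74% of that stretch: the energy there is still 12.7 kcal/mol above the minimum at the product end of the path. The step has a reaction energy of -8.6 kcal/mol in electronic energy between the minima at the two ends of the path at B3LYP-D3(BJ)/def2-SVP in the gas phase.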